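`CC[C:7](C)=[N+:3]=[N-:9].C[C:1]#[C:2]C1OCCO1`

Question: for five alkynes that add to one diazo compound, how high is each barrier, and which other computed quantity changes along with it?

The position that varies is the group on C2 of the alkyne, and five groups are tried there: 1,3-dioxolan-2-yl, acetoxymethyl, 3-pyridyl, 2-pyridyl and 3-furyl. For the 1,3-dioxolan-2-yl member the reaction as drawn is `CC[C:7](C)=[N+:3]=[N-:9].C[C:1]#[C:2]C1OCCO1>>CC[C@:7]1(C)[N:3]=[N:9][C:2](C2OCCO2)=[C:1]1C`. Every member takes the same diazo partner, `CC[C:7](C)=[N+:3]=[N-:9]`, which supplies C7, N3 and N9, while the alkyne supplies C1 and C2. In every member C1 carries a methyl group and C2 the group that varies. Two new bonds form, C7-C1 and N9-C2, and the reacting atoms C7, N3, N9, C2 and C1 make a ring of five atoms at the transition state. As drawn, C7-N3 drops to a single bond, and the triple bond C1-C2 drops to a double bond.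

The varied group therefore sits directly on a reacting carbon, the one that receives N9. The five groups fall into two sets by the atom that joins them to C2. Two groups join through a saturated carbon: in 1,3-dioxolan-2-yl it is the ring carbon between the two oxygens, and in acetoxymethyl it is a methylene carbon bound to the ester oxygen. Three groups join through a carbon of an unsaturated ring. The alkyne `CC#Cc1ccccn1` has its joining carbon next to the ring nitrogen, and in `CC#Cc1cccnc1` one ring carbon stands between the joining carbon and that nitrogen. The alkyne `CC#Cc1ccoc1` has a five-membered ring instead, with one ring carbon between the joining carbon and the oxygen.

How high are the barriers in these two sets? Unless the sentence names something else, read every energy as electronic energy at ωB97M-V/def2-TZVP on geometries from B3LYP-D3(BJ)/def2-SVP in the gas phase and every barrier as measured from the complex of the two partners. In the calculation, the barrier in electronic energy above the complex of the two partners at ωB97M-V/def2-TZVP//B3LYP-D3(BJ)/def2-SVP in the gas phase for the 1,3-dioxolan-2-yl member, 17.2 kcal/mol, and that for the acetoxymethyl member, 16.8 kcal/mol, are about the same. Among the unsaturated ring groups, the computed pair with different ring sizes comes next: the barrier in electronic energy above the complex of the two partners at ωB97M-V/def2-TZVP//B3LYP-D3(BJ)/def2-SVP in the gas phase for the 2-pyridyl member, 17.6 kcal/mol, is lower than that for the 3-furyl member, 19.2 kcal/mol. The remaining ring group comes with an 18.6 kcal/mol barrier in electronic energy above the complex of the two partners at ωB97M-V/def2-TZVP//B3LYP-D3(BJ)/def2-SVP in the gas phase for the 3-pyridyl member. Across the set the calculation finds a range of 2.4 kcal/mol between the lowest and the highest value of the barrier in electronic energy above the complex of the two partners at ωB97M-V/def2-TZVP//B3LYP-D3(BJ)/def2-SVP in the gas phase in the series.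

Now the reaction energies. For the saturated-carbon set, the computed path has a reaction energy for the 1,3-dioxolan-2-yl member of -57.0 kcal/mol in electronic energy between the minima at the two ends of the path at ωB97M-V/def2-TZVP//B3LYP-D3(BJ)/def2-SVP in the gas phase. Its companion in that set has a reaction energy for the acetoxymethyl member of -56.2 kcal/mol in electronic energy between the minima at the two ends of the path at ωB97M-V/def2-TZVP//B3LYP-D3(BJ)/def2-SVP in the gas phase. Turning to the unsaturated rings, the two ends of the path give a reaction energy for the 2-pyridyl member of -58.8 kcal/mol in electronic energy between the minima at the two ends of the path at ωB97M-V/def2-TZVP//B3LYP-D3(BJ)/def2-SVP in the gas phase. The other pyridyl group carries a reaction energy for the 3-pyridyl member of -55.0 kcal/mol in electronic energy between the minima at the two ends of the path at ωB97M-V/def2-TZVP//B3LYP-D3(BJ)/def2-SVP in the gas phase. The furan-based group carries a reaction energy for the 3-furyl member of -55.3 kcal/mol in electronic energy between the minima at the two ends of the path at ωB97M-V/def2-TZVP//B3LYP-D3(BJ)/def2-SVP in the gas phase. Does the reaction energy go along with the barrier here?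

Among the five members, in every pair that differs in both, the lower barrier in electronic energy above the complex of the two partners at ωB97M-V/def2-TZVP//B3LYP-D3(BJ)/def2-SVP in the gas phase goes with the lower reaction energy between the minima at the two ends of the path; in one further pair the barrier differs though the reaction energy does not.

Bond orders are Wiberg bond orders in the IAO basis, at B3LYP-D3(BJ)/def2-SVP. How far have the two new bonds come at the transition state? As for the place on the path, the transition state is early in all five members. In the 1,3-dioxolan-2-yl member, C7-C1 stands at 27% of its change in bond order at the transition state of the 1,3-dioxolan-2-yl member, and N9-C2 stands at 22% of its change in bond order. In the 2-pyridyl member, C7-C1 stands at 31% of its change in bond order at the transition state of the 2-pyridyl member, and N9-C2 stands at 18% of its change in bond order.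

What do the distances look like in the optimised structures? The saturated-carbon set has lengths of 2.33 Å for C7-C1 and 2.28 Å for N9-C2 at the transition state of the 1,3-dioxolan-2-yl member and lengths of 2.30 Å for C7-C1 and 2.32 Å for N9-C2 at the transition state of the acetoxymethyl member. The pyridyl groups have lengths of 2.29 Å for C7-C1 and 2.36 Å for N9-C2 at the transition state of the 3-pyridyl member and lengths of 2.24 Å for C7-C1 and 2.40 Å for N9-C2 at the transition state of the 2-pyridyl member. The furan-based group has lengths of 2.31 Å for C7-C1 and 2.33 Å for N9-C2 at the transition state of the 3-furyl member. Does the N9-C2 distance at the transition state go along with the barrier?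

Among the five members, in three of the four pairs that differ in both, the lower barrier in electronic energy above the complex of the two partners at ωB97M-V/def2-TZVP//B3LYP-D3(BJ)/def2-SVP in the gas phase goes with the shorter N9-C2 distance at the transition state, in the other one with the longer; in one further pair the barrier differs though that distance does not.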